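A: On seeing the structures, the forecaster thought of a formyl group shifting over while a three-membered ring opens. The reactant is `C=[C:4]1[N:6]([CH:3]=O)[CH:2]1C` and the product is `C=[C:4](/[N:6]=[CH:2]\C)[CH:3]=O`.

B: Let me read the drawing for myself. In the reactant C4, C2 and N6 make up the small ring, and the formyl carbon C3 hangs on N6. C4-C2 breaks, C3-N6 breaks, and C4-C3 forms. In the product N6 has a double bond to C2. What did the forecaster make of the barrier?

A: The forecaster reasoned that two things would pull against each other. It expected the opening of the small ring to lower the cost of the shift. Against that, it argued that a four-centre migration of an acyl carbon should be demanding, and that the formyl group would have to give up its conjugation with the nitrogen lone pair.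

B: And the position of the transition state?

A: The forecaster expected energy to be released, since the product was thought to gain from conjugation. It reasoned that this would pull the transition state toward the reactant side, but that the need to make a new bond at a ring carbon should hold it back. The forecaster concluded that it would be central.

B: Which lengths did it commit to?

A: Two. The forecaster pictured the bond from the formyl carbon to nitrogen as stretched but not gone. It expected the new carbon-carbon bond to be long at that point.

B: Then the geometry. Where do the reacting atoms sit at the saddle point?

A: They form a ring of four atoms, and the calculation gives lengths of 1.62 Å for C4-C2 and 1.82 Å for C3-N6 and 1.61 Å for C4-C3 at the transition state.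

B: I want bond orders as well. What is meant by them?

A: A note on terms: by bond order is meant the Wiberg bond order in the IAO basis, by charge the IAO charge, at B3LYP-D3(BJ)/def2-SVP on the data set's geometries. With that, the calculation gives C4-C2 with a bond order of 0.71 at the transition state, C3-N6 with a bond order of 0.44 and C4-C3 with a bond order of 0.68. The fourth contact of the ring appears as C2-N6 with a bond order of 1.13.

B: How far has each bond come?

A: On the ring bond: C4-C2 has made 30% of its change in bond order. At the formyl carbon: C3-N6 has made 58% of its change in bond order, and C4-C3 has made 67% of its change in bond order. Over all three: the three forming and breaking bonds have made 52% of their change in bond order on average.

B: How does the ring bond compare with the other two?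

A: At the transition state, C4-C2 is less advanced than C3-N6, and C4-C3 is further along than C4-C2 at the transition state.

B: Where does the charge sit in the four-membered ring?

A: The calculation puts a charge of 0.28 e on C3 at the transition state and a charge of -0.29 e on N6. The two other ring atoms carry a charge of 0.07 e on C4 and a charge of 0.07 e on C2.

B: Now the energies. Under which convention?

A: The convention is this: unless something else is named, an energy here is an electronic energy at B3LYP-D3/TZVP in the gas phase, and a barrier is counted from the reactant as the data set optimised it on its own. The RGD1 data set gives the energies, at B3LYP-D3/TZVP; ours, on the set's geometries, are the bond orders and charges, at B3LYP-D3(BJ)/def2-SVP; the set assigned the saddle point to this reaction with a trained classifier, and it reports no path followed from it at a DFT level. The data set lists this step in the opposite direction: the side told here as the reactant is the one that it lists as the product, and the barrier told here is counted from the data set's own energies of the saddle point and of that side.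

B: How high is the climb?

A: The calculation gives a barrier of 69.9 kcal/mol in electronic energy at B3LYP-D3/TZVP in the gas phase (above the reactant as the data set optimised it on its own).

B: And between the two sides?

A: It gives a -17.6 kcal/mol reaction energy in electronic energy at B3LYP-D3/TZVP in the gas phase (between the molecules of the two sides, each as the data set optimised it on its own). For the way back there is a reverse barrier in electronic energy at B3LYP-D3/TZVP in the gas phase (above the product as the data set optimised it on its own) that comes to 87.6 kcal/mol.

B: Then the verdicts, item by item. The barrier?

A: On the barrier: the blind forecast of 33.0 kcal/mol for the barrier in electronic energy at B3LYP-D3/TZVP in the gas phase (above the reactant as the data set optimised it on its own) was 36.9 kcal/mol too low.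

B: The breaking bond at nitrogen?

A: On its length: the blind forecast of 1.90 Å for C3-N6 at the transition state was 0.08 Å too long, which counts as a hit.

B: The new carbon-carbon bond?

A: On its length: the forecast of 2.10 Å for C4-C3 was 0.49 Å too long.

B: And the position?

A: On the position: the blind forecast that the transition state would be central holds: this is a central transition state.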